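Two bonds have to change in `CC(C)c1cc[c:4]([O:8][C:7](C)=[S:6])cc1>>CC(C)c1cc[c:4]([S:6][C:7](C)=[O:8])cc1`: C4-S6 has to be made and C4-O8 has to be broken. The step drawn here, read from left to right, is a 1,3 shift of an aryl group from oxygen to sulfur in O-aryl thiono compounds. In the reactant `C[C:7](=[S:6])[O:8][c:4]1ccc(C(C)C)cc1`, C4 belongs to a benzene ring, and its two ring neighbours each carry a hydrogen. The ring carbon straight across from C4 bears an isopropyl group. O8 is the oxygen on C4, and its other single bond goes to C7. C7 carries a methyl group and a double bond to S6, a sulfur with no other partner. O8 and S6 both stand on C7, with the ring on the oxygen side of that unit. In the product `C[C:7](=[O:8])[S:6][c:4]1ccc(C(C)C)cc1`, the new C4-S6 bond puts the ring on sulfur, O8-C7 rises to a double bond, and C7-S6 drops to a single bond. S6 now links C4 to C7, and O8 is a carbonyl oxygen bonded to C7 alone. On geometries from B3LYP-D3(BJ)/def2-SVP throughout: electronic energies in the gas phase, with barriers from the reactant at its lowest located minimum. This step's barrier is 47.3 kcal/mol at M06-2X/def2-TZVP and 44.7 kcal/mol at ωB97M-V/def2-TZVP: it moves by -2.6 kcal/mol. That move has a median of -2.6 kcal/mol in its class (253 steps computed alike) and runs from -2.8 kcal/mol to -2.4 kcal/mol in eight of ten: this step lies inside that span. For a next step of this class computed alike, add the class's median to its barrier at M06-2X/def2-TZVP and allow 0.2 kcal/mol either way for the barrier at ωB97M-V/def2-TZVP: among the steps counted the allowance covered eight of ten or more. With no median added, this step's two barriers, 47.3 kcal/mol and 44.7 kcal/mol, are 2.6 kcal/mol apart; counting the median in, the sum is 44.7 kcal/mol, the distance 0.0 kcal/mol: within the allowance. This step does not belong to the 253 steps counted.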